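`FC(F)(F)[C:6]([CH:1]=[CH2:8])=[CH2:3].c1cc(C[CH:5]=[O:7])co1`

Question: which numbers can be quoted as the barrier of this step?

The ring in which the bonds change holds six atoms: C8, C1, C6, C3, O7 and C5. These atoms carry their labels in the reaction as drawn: `FC(F)(F)[C:6]([CH:1]=[CH2:8])=[CH2:3].c1cc(C[CH:5]=[O:7])co1>>FC(F)(F)[C:6]1=[CH:1][CH2:8][C@H:5](Cc2ccoc2)[O:7][CH2:3]1`. The step drawn here, read from left to right, is a hetero-Diels-Alder reaction of a diene with a heterodienophile. The diene carries the trifluoromethyl group on C6, and the heterodienophile brings the carbon-oxygen double bond C5-O7. C8-C5 and C3-O7 are the new bonds. C5-O7, C8-C1 and C6-C3 each drop to a single bond, and C1-C6 rises to a double bond.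

How high is the saddle point on the way to this ring? In which kind of energy is that height quoted, and from which zero?

Energies are given in electronic energy at ωB97M-V/def2-TZVP//B3LYP-D3(BJ)/def2-SVP in the gas phase and a barrier is counted from the separated molecules, unless something else is named. The transition state computed for this step is the exo one. For the bare electronic energy, the calculation gives a 23.5 kcal/mol barrier at ωB97M-V/def2-TZVP//B3LYP-D3(BJ)/def2-SVP in the gas phase, in electronic energy, above the separated molecules.

Now the kinds of energy, one at a time. Zero-point energy is the vibrational energy that a molecule keeps even at absolute zero. Once it is included, the step has a 25.5 kcal/mol barrier at ωB97M-V/def2-TZVP//B3LYP-D3(BJ)/def2-SVP in the gas phase, in electronic energy with zero-point energy, above the separated molecules. Enthalpy gives a 24.7 kcal/mol barrier at ωB97M-V/def2-TZVP//B3LYP-D3(BJ)/def2-SVP in the gas phase, in enthalpy, above the separated molecules. Free energy is the next kind, and here the step has a 38.2 kcal/mol barrier at ωB97M-V/def2-TZVP//B3LYP-D3(BJ)/def2-SVP in the gas phase, in free energy (harmonic, 1 atm), above the separated molecules. The treatment of low modes comes next, with a 39.7 kcal/mol barrier at ωB97M-V/def2-TZVP//B3LYP-D3(BJ)/def2-SVP in the gas phase, in free energy (low modes after Grimme, 1 atm), above the separated molecules. The standard state is the last term: the harmonic treatment gives a 36.3 kcal/mol barrier at ωB97M-V/def2-TZVP//B3LYP-D3(BJ)/def2-SVP in the gas phase, in free energy (harmonic, 1 M), above the separated molecules, and the treatment of low modes gives a 37.8 kcal/mol barrier at ωB97M-V/def2-TZVP//B3LYP-D3(BJ)/def2-SVP in the gas phase, in free energy (low modes after Grimme, 1 M), above the separated molecules.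

The other question is the starting point of the count. The zero can be the separated molecules, or the complex that the two partners form at the reactant end of the path. Counted from the complex of the two partners the barrier in electronic energy at B3LYP-D3(BJ)/def2-SVP in the gas phase is 7.4 kcal/mol higher than counted from the separated molecules. The depth of the complex is no sharp number here: in a double-zeta basis close partners borrow each other's basis functions, and that lowers both the complex and the transition state by a few kcal/mol against the separated molecules.

The electronic energy gives a 29.1 kcal/mol barrier at ωB97M-V/def2-TZVP//B3LYP-D3(BJ)/def2-SVP in the gas phase, in electronic energy, above the complex of the two partners. With zero-point energy the count comes to a 30.5 kcal/mol barrier at ωB97M-V/def2-TZVP//B3LYP-D3(BJ)/def2-SVP in the gas phase, in electronic energy with zero-point energy, above the complex of the two partners. Enthalpy gives a 29.0 kcal/mol barrier at ωB97M-V/def2-TZVP//B3LYP-D3(BJ)/def2-SVP in the gas phase, in enthalpy, above the complex of the two partners. Free energy gives a 32.9 kcal/mol barrier at ωB97M-V/def2-TZVP//B3LYP-D3(BJ)/def2-SVP in the gas phase, in free energy (harmonic, 1 atm), above the complex of the two partners, and the treatment of low modes gives a 32.2 kcal/mol barrier at ωB97M-V/def2-TZVP//B3LYP-D3(BJ)/def2-SVP in the gas phase, in free energy (low modes after Grimme, 1 atm), above the complex of the two partners.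

Where the step leads is the remaining point. The path ends with a -22.9 kcal/mol reaction energy at B3LYP-D3(BJ)/def2-SVP in the gas phase, in electronic energy, between the minima at the two ends of the path. The ring closure has a -24.8 kcal/mol reaction energy at ωB97M-V/def2-TZVP//B3LYP-D3(BJ)/def2-SVP in the gas phase, in electronic energy, between the minima at the two ends of the path.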